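The forecaster began with the drawing, `Br[C:3]([CH:2]=[CH2:7])=[CH2:4].CC(=O)OC[CH:5]=[O:6]>>CC(=O)OC[C@@H:5]1[CH2:4][C:3](Br)=[CH:2][CH2:7][O:6]1`. The forecaster reasoned that the acetoxymethyl group should make the carbonyl carbon C5 a little more electrophilic. It reasoned that the bromine on C3 should donate weakly into the pi system of the diene and should enrich C4.

What kind of step is this? As drawn, from left to right, this step is a hetero-Diels-Alder reaction of a diene with a heterodienophile. Partner A is `[CH2:7]=[CH:2][C:3](=[CH2:4])Br`, which bears C2, C3, C4 and C7, and partner B is `CC(=O)OC[CH:5]=[O:6]`, which bears C5 and O6. The bonds C4-C5 and C7-O6 form, C3-C2 rises to a double bond, and C4-C3, C2-C7 and C5-O6 drop to single bonds. The new ring holds C2, C3, C4, C5, O6 and C7, six atoms as drawn, with the bromine still on C3.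

How long should the two new bonds be at the saddle point? The forecaster inferred that C4 should be the nucleophilic end of the diene. The forecaster argued that C7 should be a less nucleophilic terminus and that the carbonyl oxygen should be only weakly nucleophilic in the absence of an acid. The forecaster expected C4-C5 to be the shorter of the two and C7-O6 to be distinctly longer.

How high should the climb be? The forecaster reasoned that an unactivated aldehyde should be a poor dienophile. It thought that the bromine should offer little acceleration. The forecaster expected the ring closure and the forming carbon-oxygen bond to add their own cost, and it named a figure for the barrier on those grounds.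

What should the transition state look like? The forecaster expected a central transition state because one bond should be advanced while the other should stay long.

The distances come first. The path runs in one stage, and the optimised saddle point has a C4-C5 distance of 2.08 Å at the transition state. The forecast of 2.05 Å for C4-C5 is 0.03 Å shorter than the calculated value and counts as a hit. For the bond to oxygen, the same structure has a C7-O6 distance of 2.05 Å. The forecast of 2.45 Å for C7-O6 is 0.40 Å longer than the calculated value. The product end of the path has a C4-C5 distance of 1.53 Å at the product end of the path and a C7-O6 distance of 1.41 Å.

Now the electrons at the saddle point, starting with what the terms mean: the bond orders are of Wiberg's kind, in the IAO basis and the charges are IAO charges, at B3LYP-D3(BJ)/def2-SVP. The calculation shows a C4-C5 bond order of 0.45 at the transition state and a C7-O6 bond order of 0.34. Along the diene chain stand a C3-C2 bond order of 1.38, a C4-C3 bond order of 1.42 and a C2-C7 bond order of 1.49. The carbonyl has a C5-O6 bond order of 1.46. On the charges, partner A has given up 0.20 e of charge at the transition state, and partner B has taken up 0.20 e of charge at the transition state.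

How far have the new bonds come? C4-C5 stands at 46% of its change in bond order at the transition state, and C7-O6 stands at 35% of its change in bond order. On average the two forming bonds stand at 40% of their change in bond order, and the two bonds have a synchronicity of 0.86 at the transition state. The blind forecast that the transition state would be central holds: this is a central transition state.

What remains is the energy. Unless something else is named, barriers are counted from the separated molecules and given in electronic energy, in the gas phase, at ωB97M-V/def2-TZVP//B3LYP-D3(BJ)/def2-SVP. The transition state computed for this step is the exo one; the endo one lies lower in energy. Between the two ends of the step, the calculation has a -29.3 kcal/mol reaction energy at ωB97M-V/def2-TZVP//B3LYP-D3(BJ)/def2-SVP in the gas phase, in electronic energy, between the separate, relaxed molecules of the two sides. For the climb itself, level after level on the same structures (the saddle point and the minima on both sides, from B3LYP-D3(BJ)/def2-SVP), the barrier in electronic energy above the separated molecules in the gas phase reads 18.5 kcal/mol at B3LYP-D3(BJ)/def2-SVP, 17.2 kcal/mol at B3LYP-D3(BJ)/6-31G(d), 21.9 kcal/mol at B3LYP-D3(BJ)/def2-TZVP, 20.8 kcal/mol at M06-2X/6-31G(d) and 24.6 kcal/mol at ωB97M-V/def2-TZVP. The blind forecast of 25.0 kcal/mol for the barrier in electronic energy above the separated molecules at ωB97M-V/def2-TZVP//B3LYP-D3(BJ)/def2-SVP in the gas phase lies 0.4 kcal/mol over the calculated value and counts as a hit.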